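`CC(C)/[CH:3]=[S+:9]/[O-:1].Fc1c(F)c(F)c([CH:7]=[CH2:4])c(F)c1F>>CC(C)[C@H:3]1[S:9][O:1][C@H:7](c2c(F)c(F)c(F)c(F)c2F)[CH2:4]1`

`CC(C)/[CH:3]=[S+:9]/[O-:1].C1CC1[CH:7]=[CH2:4]>>CC(C)[C@H:3]1[S:9][O:1][C@H:7](C2CC2)[CH2:4]1`

The two reactions shown share their class: either one, taken from left to right as drawn, is a 1,3-dipolar cycloaddition of a sulfine (a thiocarbonyl oxide) to an alkene.

Both reactions have the same sulfine on the left-hand side, `CC(C)/[CH:3]=[S+:9]/[O-:1]`, and the same bond changes. In this sulfine C3 carries an isopropyl group and a hydrogen and is doubly bonded to S9, and S9 is bonded to O1; S9 bears a formal positive charge and O1 a formal negative one. The other molecule on the left-hand side of each reaction is an alkene with the double bond C4-C7, where C4 is a methylene end and C7 carries one hydrogen and the group that varies. On the right-hand side of each reaction stands a single neutral molecule, a five-membered ring of C3, S9, O1, C7 and C4, linked in that sequence. The right-hand side has two bonds that the left-hand side lacks: C3-C4 and O1-C7. Gone are the two double bonds: C3-S9 drops to a single bond, and C4-C7 drops to a single bond. The one changed group stands on C7, an atom whose bonds change, on both sides of each reaction. In the pentafluorophenyl member it is a six-carbon ring with five fluorine atoms, attached to C7 through the remaining ring carbon; in the cyclopropyl member it is a three-carbon ring, attached to C7 through one ring carbon.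

Two reaction energies within 1.0 kcal/mol of each other are too close to call; otherwise the more negative one is named as the lower; the reaction energies compared are electronic ones, for the gas phase; reactants and products keep the structures optimised at B3LYP-D3(BJ)/def2-SVP, at whichever level their energy is computed; for both members the reaction energy is taken between the separate, relaxed molecules of the two sides, right-hand side less left-hand side. At B3LYP-D3(BJ)/def2-SVP the pentafluorophenyl member shows a reaction energy of -42.1 kcal/mol, the cyclopropyl member one of -45.3 kcal/mol; the cyclopropyl member's reaction energy is the lower of the two, by 3.2 kcal/mol. The reaction energies at B3LYP-D3(BJ)/def2-TZVP are -23.9 kcal/mol (the pentafluorophenyl member) and -27.3 kcal/mol (the cyclopropyl member): the cyclopropyl member is lower in reaction energy by 3.4 kcal/mol. The difference, the cyclopropyl member's reaction energy less the pentafluorophenyl member's, is itself a reaction energy: that of a formal exchange, the cyclopropyl member's reaction run forwards and the pentafluorophenyl member's run backwards. The shifts from B3LYP-D3(BJ)/def2-SVP to B3LYP-D3(BJ)/def2-TZVP are +18.2 kcal/mol (the pentafluorophenyl member) and +18.0 kcal/mol (the cyclopropyl member); that takes the difference from -3.2 kcal/mol to -3.4 kcal/mol: a change of 0.2 kcal/mol. In this class, where 480 pairs of 376 reactions are counted, a reaction energy shifts by 18.3 kcal/mol in the median, a difference by 0.6 kcal/mol (sizes only); eight in ten differences change by 1.5 kcal/mol at most; ranking is possible at B3LYP-D3(BJ)/def2-SVP for 374 pairs: at B3LYP-D3(BJ)/def2-TZVP the ranking comes out the same in 329, opposite in 2, too close to call in 43; this pair is part of that count. Given a further pair from this class, take the difference at B3LYP-D3(BJ)/def2-TZVP to be its value at B3LYP-D3(BJ)/def2-SVP: within 1.5 kcal/mol of that value eight times out of ten; the lower member stays the lower in 329 of 374 pairs that can be ranked; the 0.6 kcal/mol of a difference compares with 18.3 kcal/mol for a reaction energy on its own: at least double; the 1.5 kcal/mol reflects how the differences scatter, not how accurate either level is. This pair: a change of 0.2 kcal/mol in the difference, within the 1.5 kcal/mol that covers eight pairs in ten; and the cyclopropyl member keeps the lower reaction energy from B3LYP-D3(BJ)/def2-SVP to B3LYP-D3(BJ)/def2-TZVP.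

How often such an estimate holds was counted on some computed cases of the class; for further cases it may hold less often.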